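`COC(=O)[C@H:4](C)[C:3](=O)[N:8]=[N+:7]=[N-:6]>>COC(=O)[C@H:4](C)[N:8]=[C:3]=O.[N:7]#[N:6]`

`CC(C)[C@@H:4](C)[C:3](=O)[N:8]=[N+:7]=[N-:6]>>CC(C)[C@@H:4](C)[N:8]=[C:3]=O.[N:7]#[N:6]`

The pair shown is made of two reactions of a single class: each time, from left to right as drawn, a Curtius rearrangement.

The methoxycarbonyl member and the isopropyl member share their reacting atoms, C3, C4, N6, N7 and N8, and one set of bond changes. On the left-hand side of each stands one molecule, an acyl azide: C4 carries the carbonyl carbon C3, and C3 carries the chain of N8, N7 and N6. On the right-hand side stand two molecules: an isocyanate, in which C4 is bonded to N8 and N8 to C3, and molecular nitrogen, made up of N7 and N6. The right-hand side has a new bond, C4-N8, which the left-hand side lacks. C4-C3 is lost, and N8-N7 breaks. C3-N8 rises to a double bond, and N7-N6 rises to a triple bond. The one group that is changed is the substituent on C4: a methoxycarbonyl group in the methoxycarbonyl member, an isopropyl group in the isopropyl member. On each side this group stands directly on C4, an atom whose bonds change.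

Structures are not part of the comparison: reactants and products are those of B3LYP-D3(BJ)/def2-SVP, and so are the harmonic frequencies; for both members the reaction energy is taken between the separate, relaxed molecules of the two sides, right-hand side less left-hand side; only the kind of energy changes; level and medium stay B3LYP-D3(BJ)/def2-SVP and the gas phase; reaction energies are ranked with their signs, the more negative being the lower, and not ranked at 1.0 kcal/mol or less apart; free energy is meant at 298.15 K, with each molecule as an ideal gas at 1 atm; two product molecules have more free motion than the one reactant had, and only the free energy counts that gain of entropy.

The methoxycarbonyl member's reaction energy in electronic energy amounts to -45.2 kcal/mol, the isopropyl member's to -45.9 kcal/mol; neither is named as the lower, since 0.7 kcal/mol is too close to call.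

In free energy the methoxycarbonyl member shows a reaction energy of -57.2 kcal/mol, the isopropyl member one of -58.6 kcal/mol: the isopropyl member is lower in reaction energy by 1.4 kcal/mol.

Subtracting the methoxycarbonyl member's reaction energy from the isopropyl member's gives the energy of a formal exchange: the isopropyl member's reaction forwards, the methoxycarbonyl member's backwards.

From electronic energy to free energy, -12.0 kcal/mol is the shift of the methoxycarbonyl member's reaction energy and -12.7 kcal/mol that of the isopropyl member's; the difference between the two changes by 0.7 kcal/mol, from -0.7 kcal/mol to -1.4 kcal/mol.

For this class the count runs over 297 pairs, which draw on 203 reactions: 0.4 kcal/mol is the median size of a difference's change, 12.7 kcal/mol that of a reaction energy's shift; in eight pairs out of ten the change is 0.8 kcal/mol or less; a lower member is named in electronic energy in 148 pairs; in free energy that member stays lower in 126, gives way in none, and the call is too close in 22; the pairs counted for the class include this pair.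

On a further pair from this class, take the difference in free energy to be its value in electronic energy: within 0.8 kcal/mol of that value eight times out of ten; of the 148 ranked pairs the ranking survives in 126; for a single reaction energy the median shift is 12.7 kcal/mol: at least twice a difference's 0.4 kcal/mol; what is measured is the change of the kind of energy, not the error of the harmonic treatment.

This pair's own difference changes by 0.7 kcal/mol between the two settings, within the rule's 0.8 kcal/mol; no ranking can be given in electronic energy; in free energy the isopropyl member is the lower.

How often such an estimate holds was counted on some computed cases of the class; for further cases it may hold less often.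

B3LYP-D3(BJ)/def2-SVP puts the electronic reaction energies too high: on the same geometries ωB97M-V/def2-TZVP gives -54.7 kcal/mol for the methoxycarbonyl member and -54.4 kcal/mol for the isopropyl member. In free energy, by the same corrections as above, they become -66.7 kcal/mol for the methoxycarbonyl member and -67.1 kcal/mol for the isopropyl member, so there the two reaction energies are too close to rank.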